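Let us put on the board what the forecaster could see and what it could not. It had the two drawn structures, the reactant `C=[CH:9][N:8](N[CH:5]=[O:3])[NH2:7]` and the product `[H]/[N:7]=[N:8]/N[CH:5]([OH:3])[CH:9]=C`, the list of bonds that change, and nothing numerical from any calculation.

We read the drawings ourselves. In the reactant N8 carries the vinyl carbon C9 and the amino nitrogen N7, and H7 sits on N7. In the product C9 is attached to C5, and the former H7 is attached to O3. So C5-C9 forms, O3-H7 forms, N8-C9 breaks and N7-H7 breaks. N8-N7 rises to a double bond, and C5-O3 drops to a single bond. The reacting atoms close a ring of six.

Now the reasoning from the structures alone. The forecaster reasoned that the pi system of the vinyl group could bridge between the nitrogen it leaves and the carbon it joins. It thought that cutting a sigma bond from nitrogen to carbon and relocating a carbon substituent would be costly. The forecaster judged the formyl carbon only mildly electrophilic, since in its view the neighbouring nitrogen donates into the carbonyl group. On the hydrogen, the forecaster thought the transfer from nitrogen to oxygen would be the easier part. It expected N7-H7 to be stretched at the saddle point but not broken, and it expected N8-C9 to be elongated as the vinyl carbon slides over. With making and breaking pictured at like stages, the forecaster concluded that the transition state should be central.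

The energies are electronic energies at B3LYP-D3/TZVP in the gas phase, each side as the set optimised it: the energies and the saddle point come from the RGD1 data set, which assigned the saddle point to this reaction with a trained classifier and reports no path followed from it at a DFT level. Ours are the bond orders (Wiberg, IAO basis) and the IAO charges, at B3LYP-D3(BJ)/def2-SVP on the set's geometries.

We look at the geometry of the saddle point, where the calculation gives C5-C9 at 1.83 Å and O3-H7 at 1.80 Å and N8-C9 at 2.00 Å and N7-H7 at 1.05 Å at the transition state. For the heavy-atom pair the bond orders say that N8-C9 has made 62% of its change in bond order, and C5-C9 has made 59% of its change in bond order. For the two bonds to hydrogen, N7-H7 has made 14% of its change in bond order, and O3-H7 has made 12% of its change in bond order. Setting the breaking bonds side by side, at the transition state, N7-H7 is less advanced than N8-C9. Over the whole ring, on average the four forming and breaking bonds stand at 37% of their change in bond order at the transition state.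

Next the energies. The calculation gives a barrier of 79.7 kcal/mol above the reactant. Between the two sides it gives a reaction energy that comes to 2.3 kcal/mol. For the way back it gives a reverse barrier above the product that comes to 77.4 kcal/mol.

Now we go item by item. On the bond from nitrogen to the vinyl carbon: the blind forecast of 1.95 Å for N8-C9 at the transition state is 0.05 Å shorter than the calculated value and counts as a hit. On the bond from nitrogen to hydrogen: the forecast of 1.30 Å for N7-H7 is 0.25 Å longer than the calculated value. On the place of the saddle point: the blind forecast that the transition state would be central does not hold: the saddle point is early. On the height: the blind forecast of 42.0 kcal/mol for the barrier lies 37.7 kcal/mol under the calculated value.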